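I start with the drawing: `C[Si:6](C)(C)[C@@H:4]1[CH:9]=[CH:2][C:5](C2CC2)=[CH:3]1>>C[Si:6](C)(C)[C@H:9]1[CH:4]=[CH:3][C:5](C2CC2)=[CH:2]1`. The forecaster's first thought would be about the silicon: it expected so large and polarizable an atom to be well suited to moving around this ring. As drawn, from left to right, this step is a [1,5]-sigmatropic shift of a silyl group around a cyclopentadiene ring.

I read the structures before anything else. The ring has five carbons: C4, C9, C2, C5 and C3. The trimethylsilyl group sits on C4 in the reactant and on C9 in the product. These two carbons are neighbours. Si6-C4 breaks and Si6-C9 forms. C9-C2 drops to a single bond and C4-C3 rises to a double bond. C5-C3 drops to a single bond and C2-C5 rises to a double bond. The cyclopropyl group stays on C5.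

Now the forecaster's line, step by step. The forecaster thought the bond from silicon to carbon should be long and comparatively weak. It reasoned that silicon could bridge two ring carbons at once. The forecaster argued that the ring should hold C4 and C9 close together, so the silicon would have only a short way to travel. The forecaster reasoned that delocalization over the ring framework should offset the cost of stretching the bond to silicon. The forecaster judged that the cyclopropyl group should change the barrier only slightly. The forecaster concluded that the barrier should lie below what a carbon or hydrogen migrant would need on this ring.

The forecaster assumed that reactant and product would be mirror images of equal energy. It concluded that the silicon should stand equidistant from C4 and C9 at the transition state. Each distance would be stretched past a normal single bond and would still be bonding. It inferred that the transition state should be central.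

I have the expectations. I open the calculation now, and I go through it in order. The saddle point comes first: the optimised structure has a single imaginary frequency of 308i cm-1.

I take the breaking bond next. The path starts with Si6-C4 measuring 1.93 Å at the reactant end of the path. The saddle structure has Si6-C4 measuring 2.20 Å at the transition state. The forecast of 2.35 Å for Si6-C4 came out 0.15 Å too long, which counts as a hit.

I move to the forming bond and start from the other end. The path finishes with Si6-C9 measuring 1.93 Å at the product end of the path. The saddle structure has Si6-C9 measuring 2.21 Å at the transition state. The forecast of 2.35 Å for Si6-C9 came out 0.14 Å too long, which counts as a hit.

Lengths alone leave one question open: how far has each bond come? The bond orders are of Wiberg's kind, in the IAO basis and the charges are IAO charges, at B3LYP-D3(BJ)/def2-SVP. The saddle structure carries a bond order of 0.39 for Si6-C4 at the transition state and a bond order of 0.38 for Si6-C9. Si6-C4 has made 51% of its change in bond order, and Si6-C9 has made 48% of its change in bond order. On average the two forming and breaking bonds stand at 49% of their change in bond order. The blind forecast that the transition state would be central holds: the transition state is central. Si6-C9 at the transition state, 2.21 Å, and Si6-C4, 2.20 Å, are about the same. Si6-C4 and Si6-C9 are about equally far along at the transition state. Along the path Si6-C4 and Si6-C9 change together, with a synchronicity of 0.97 at the transition state. The path has a single stage.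

I look at the ring bonds next. The saddle structure has a bond order of 1.35 for C4-C3 at the transition state and a bond order of 1.35 for C9-C2. The other pair stands at a bond order of 1.40 for C2-C5 and a bond order of 1.40 for C5-C3.

One thing remains, and that is the energy. Barriers are counted from the reactant at its lowest located minimum; unless something else is named they are given in free energy (low modes after Grimme, 1 atm), in the gas phase, at ωB97M-V/def2-TZVP//B3LYP-D3(BJ)/def2-SVP. For the two ends of the step, the calculation gives a reaction energy of -0.4 kcal/mol in free energy (low modes after Grimme, 1 atm) between the separate, relaxed molecules of the two sides at ωB97M-V/def2-TZVP//B3LYP-D3(BJ)/def2-SVP in the gas phase. For the climb itself, the computed path has a barrier in free energy (low modes after Grimme, 1 atm) above the reactant at its lowest located minimum at ωB97M-V/def2-TZVP//B3LYP-D3(BJ)/def2-SVP in the gas phase that comes to 14.5 kcal/mol. The blind forecast of 14.0 kcal/mol for the barrier in free energy (low modes after Grimme, 1 atm) above the reactant at its lowest located minimum at ωB97M-V/def2-TZVP//B3LYP-D3(BJ)/def2-SVP in the gas phase came out 0.5 kcal/mol too low, which counts as a hit.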